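Which bonds have to be made and which broken in `O=[C:5]=[C:1](F)F.CC[C:4]#[C:3]C(C)=O>>CC[C:4]1=[C:3](C(C)=O)[C:1](F)(F)[C:5]1=O`? Read the labels. C1-C3 forms, joining the carbon that bears both fluorines in `O=[C:5]=[C:1](F)F` to the carbon of `CC[C:4]#[C:3]C(C)=O` that bears the acetyl group. C5-C4 forms, joining the carbon that bears the oxygen to the carbon that bears the ethyl group. No bond breaks as drawn. C1-C5 drops to a single bond, and C4-C3, a triple bond on the left, stands as a double bond on the right. C1, C3, C4 and C5 then make up a four-membered ring, with the oxygen still on C5 and both fluorines still on C1. As drawn, from left to right, this step is a [2+2] cycloaddition of a ketene with an alkyne to a cyclobutenone.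

What has to be known before any number is trusted? Where the structures came from, to start with. The saddle point and the minima on both sides were optimised at B3LYP-D3(BJ)/def2-SVP, and each other level named below is a single point on those geometries. That leaves three questions open. How high is the barrier at the level of the geometry? What becomes of that number at B3LYP-D3(BJ)/def2-TZVP? And what becomes of it at PBE0-D3(BJ)/def2-TZVP?

What follows is electronic energy at B3LYP-D3(BJ)/def2-SVP in the gas phase, with each barrier counted from the separated molecules, wherever nothing else is named. For the climb to the saddle point, the calculation finds a 2.4 kcal/mol barrier above the separated molecules, in electronic energy at B3LYP-D3(BJ)/def2-SVP in the gas phase. What of the other end of the path, the product `CCC1=C(C(C)=O)C(F)(F)C1=O`? Here the step has a -75.2 kcal/mol reaction energy between the separate, relaxed molecules of the two sides, in electronic energy at B3LYP-D3(BJ)/def2-SVP in the gas phase.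

Now the same structures go to B3LYP-D3(BJ)/def2-TZVP, and the same two questions are put again. This single point yields a 5.2 kcal/mol barrier above the separated molecules, in electronic energy at B3LYP-D3(BJ)/def2-TZVP//B3LYP-D3(BJ)/def2-SVP in the gas phase. How large is the shift? Set against B3LYP-D3(BJ)/def2-SVP, B3LYP-D3(BJ)/def2-TZVP//B3LYP-D3(BJ)/def2-SVP raises the barrier, counted from the separated molecules, by 2.8 kcal/mol; both barriers are in electronic energy in the gas phase. The product end needs the same check, and there the calculation has a -68.1 kcal/mol reaction energy between the separate, relaxed molecules of the two sides, in electronic energy at B3LYP-D3(BJ)/def2-TZVP//B3LYP-D3(BJ)/def2-SVP in the gas phase.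

One level remains, on the same structures: PBE0-D3(BJ)/def2-TZVP. For the product end it yields a -78.0 kcal/mol reaction energy between the separate, relaxed molecules of the two sides, in electronic energy at PBE0-D3(BJ)/def2-TZVP//B3LYP-D3(BJ)/def2-SVP in the gas phase. The saddle point comes out with a 2.8 kcal/mol barrier above the separated molecules, in electronic energy at PBE0-D3(BJ)/def2-TZVP//B3LYP-D3(BJ)/def2-SVP in the gas phase. And the shift of that barrier? Set against B3LYP-D3(BJ)/def2-SVP, PBE0-D3(BJ)/def2-TZVP//B3LYP-D3(BJ)/def2-SVP moves the barrier, counted from the separated molecules, by 0.4 kcal/mol: the two values count as about the same; both barriers are in electronic energy in the gas phase.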